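On and next to the reacting atoms of `C[Se@:6](=[O:4])[C:1]1(C2CC2)CCCC[CH2:2]1>>C[Se:6][OH:4].C1CC[CH:2]=[C:1](C2CC2)C1` sit a cyclopropyl group, a methyl group and an oxygen atom. The step drawn here, read from left to right, is a selenoxide syn elimination. The reactant is built on a six-membered carbon ring, in which C1 and C2 are neighbours. C1 is a quaternary carbon: besides its two ring neighbours, it bears the cyclopropyl group and Se6. C2 is a ring methylene carbon that holds H2 and a second hydrogen. Se6 is a stereocentre as drawn, with the methyl group, C1 and a double bond to O4 around it. O4 is two bonds away from C1 and bears no other atom. The H2-O4 bond forms, and the H2-C2 and C1-Se6 bonds break. In the ring, C2-C1 rises to a double bond, with C1 now bearing the cyclopropyl group and C2 one hydrogen. The second product is a separate molecule in which Se6 is singly bonded to the methyl group and to O4, and O4 bears the former H2. Counted from the reactant at its lowest located minimum: electronic energies, gas phase, geometries from B3LYP-D3(BJ)/def2-SVP throughout. This step's barrier is 17.6 kcal/mol at B3LYP/def2-SVP and 19.4 kcal/mol at B3LYP-D3(BJ)/def2-SVP: it moves by +1.8 kcal/mol. In its class the 151 steps computed alike have a median move of +0.8 kcal/mol; eight of ten moves range from +0.1 kcal/mol to +1.9 kcal/mol: this step lies inside that span. The steps scatter around the class's median move, +0.8 kcal/mol, by more than its size, so mind the allowance first; the B3LYP-D3(BJ)/def2-SVP barrier of a next step computed alike is estimated from its B3LYP/def2-SVP barrier by adding the class's median, and 1.1 kcal/mol is the allowance: for eight of ten or more of the counted steps the allowance was enough. This step's own barriers, 17.6 kcal/mol at B3LYP/def2-SVP and 19.4 kcal/mol at B3LYP-D3(BJ)/def2-SVP, differ by 1.8 kcal/mol; the sum comes to 18.4 kcal/mol with the median, 1.0 kcal/mol away: within the allowance. This step is itself among the 151 steps counted. With the geometries unchanged, a better level, ωB97M-V/def2-TZVP, gives this step a barrier of 26.5 kcal/mol.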